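I start with what is drawn: `C/[CH:8]=[S+:9]/[O-:5].O=C(c1ccco1)[CH:4]=[CH2:3]>>C[C@@H:8]1[S:9][O:5][C@H:4](C(=O)c2ccco2)[CH2:3]1`. C8 carries a methyl group and a hydrogen. S9 sits between C8 and O5. On the other molecule, C4 bears the ketone with its furan ring, and C3 is a bare methylene end. Partner A is `C/[CH:8]=[S+:9]/[O-:5]`, which bears O5, C8 and S9, and partner B is `[CH2:3]=[CH:4]C(=O)c1ccco1`, which bears C3 and C4. As drawn, from left to right, this step is a 1,3-dipolar cycloaddition of a sulfine (a thiocarbonyl oxide) to an alkene.

Now the bonds. Two bonds form: C8-C3 and O5-C4. C3-C4 drops to a single bond. C8-S9 drops to a single bond. The product is a ring of five atoms.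

Which end goes first? The forecaster reasoned that the acyl group on C4 would pull density out of the double bond. It expected C3 to be the electrophilic site. It expected C8 to be the nucleophilic end of the dipole, with the methyl group as reinforcement. The forecaster argued that O5 should be the weaker nucleophile, since its lone pairs would be drawn onto the positive sulfur. So C8 should reach C3 early and O5 should reach C4 later. The forecaster concluded that the carbon-carbon bond should be further along at the transition state. It guessed a distance for each bond, and it expected the carbon-oxygen one to be clearly the longer. The forecaster judged the sulfine a fairly reactive dipole and the alkene activated, and it guessed the barrier from that.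

I go to the saddle point. It has the endo shape, with the ketone's carbonyl group s-trans to the C3-C4 double bond, and the reacting atoms form a ring of five atoms. The optimised structure has C8-C3 at 2.12 Å and O5-C4 at 2.30 Å at the transition state. The forecast of 2.20 Å for C8-C3 was 0.08 Å too long, which counts as a hit. On the carbon-oxygen distance, the forecast of 2.45 Å for O5-C4 was 0.15 Å too long, which counts as a hit. For comparison, the closed ring has a C8-C3 distance of 1.53 Å at the product end of the path and an O5-C4 distance of 1.42 Å.

How far has each bond come? By bond order is meant the Wiberg bond order in the IAO basis, by charge the IAO charge, at B3LYP-D3(BJ)/def2-SVP. C8-C3 has made 43% of its change in bond order at the transition state, and O5-C4 has made 24% of its change in bond order. The old bonds stand at a bond order of 1.28 for C8-S9, a bond order of 1.49 for C3-C4 and a bond order of 1.19 for S9-O5. The blind forecast that C8-C3 would be further along than O5-C4 at the transition state holds: at the transition state, C8-C3 is further along than O5-C4. Along the path C8-C3 changes before O5-C4.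

Where does the saddle point lie? The saddle point is early, and along the path the bonds change in one stage.

Which partner gives electrons? In the calculation, the saddle point has a net charge of 0.00 e on partner A at the transition state and a net charge of 0.00 e on partner B at the transition state. I check the frontier orbitals next. The gap from the HOMO of partner A to the LUMO of partner B at B3LYP-D3(BJ)/def2-SVP, 4.6 eV, and the gap from the HOMO of partner B to the LUMO of partner A at B3LYP-D3(BJ)/def2-SVP, 4.8 eV, are about the same.

Now the height. What follows is electronic energy at ωB97M-V/def2-TZVP on geometries from B3LYP-D3(BJ)/def2-SVP in the gas phase wherever nothing else is named, with each barrier counted from the complex of the two partners. Here the climb comes out as a barrier in electronic energy above the complex of the two partners at ωB97M-V/def2-TZVP//B3LYP-D3(BJ)/def2-SVP in the gas phase that comes to 21.0 kcal/mol. The blind forecast of 15.0 kcal/mol for the barrier in electronic energy above the complex of the two partners at ωB97M-V/def2-TZVP//B3LYP-D3(BJ)/def2-SVP in the gas phase was 6.0 kcal/mol too low.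

What does bending each partner cost? The electronic distortion energy of partner A at B3LYP-D3(BJ)/def2-SVP in the gas phase, 13.9 kcal/mol, is larger than that of partner B, 8.7 kcal/mol. The 13.9 kcal/mol of electronic energy to distort partner A, the 8.7 kcal/mol of electronic energy to distort partner B and the electronic interaction energy of -15.1 kcal/mol between them add up to the barrier of 7.5 kcal/mol in electronic energy above the separated molecules at B3LYP-D3(BJ)/def2-SVP in the gas phase.

I finish at the product. The step ends with a -30.2 kcal/mol reaction energy in electronic energy between the minima at the two ends of the path at ωB97M-V/def2-TZVP//B3LYP-D3(BJ)/def2-SVP in the gas phase.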